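`COC(=O)[c:7]1[n:3][n:8][cH:10][n:1][n:5]1.CN(C)C(=O)[C:2]#[CH:11]`

Look at the reacting atoms and you find an ester group on C7 and a hydrogen on C10, while the alkyne carries a dimethylamide group on C2 and a hydrogen on C11: `COC(=O)[c:7]1[n:3][n:8][cH:10][n:1][n:5]1.CN(C)C(=O)[C:2]#[CH:11]>>COC(=O)[C@@:7]12[N:3]=[N:8][C@@H:10]([N:1]=[N:5]1)[C:2](C(=O)N(C)C)=[CH:11]2`. As drawn, from left to right, this step is a Diels-Alder reaction of an azine with an alkyne.

What do you have on the left? Two molecules. One is a six-membered ring of four nitrogens and two carbons. Walk round it and you see that C7 is bonded to N3 and N5, C10 is bonded to N8 and N1, and each carbon reaches the other by two routes, one through the N3-N8 pair and one through the N5-N1 pair. The other molecule is a terminal alkyne, with C2 and C11 joined by a triple bond.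

And on the right? A single bicyclic molecule, with C7 and C10 as its bridgeheads and three bridges of two atoms each between them: N3 and N8, N5 and N1, C11 and C2.

Which bonds are new? C7-C11 forms and C10-C2 forms, and these two new bonds join the alkyne carbons to the ring carbons. Which are gone? No pair of bonded atoms comes apart. What changes inside the ring? C7-N3, C7-N5, N8-C10 and N1-C10 each drops to a single bond, while N3-N8 and N5-N1 each rises to a double bond. C11-C2 is a double bond on the right. C7 now carries the ester carbon, N3, N5 and C11, and C10 carries its hydrogen, N8, N1 and C2.

The energies are electronic, in the gas phase; the geometries come from B3LYP-D3(BJ)/def2-SVP and stay the same at both levels; each reaction energy is taken between the separate, relaxed molecules of the two sides. This step's reaction energy is -43.6 kcal/mol at M06-2X/def2-TZVP and -46.4 kcal/mol at ωB97M-V/def2-TZVP; that is a shift of -2.8 kcal/mol. Among the 182 steps counted for this class, the shift has a median of -3.1 kcal/mol, eight of ten from -4.0 kcal/mol to -2.2 kcal/mol; among those counted, this step lies inside that span. With a further step of this class in hand, take 3.1 kcal/mol off its reaction energy at M06-2X/def2-TZVP to estimate the one at ωB97M-V/def2-TZVP, usually to within 0.9 kcal/mol (how far that span reaches from its median); such a margin covers the move from one level to the other and says nothing of the error left at the second. Applied to this step, the rule turns -43.6 kcal/mol into -46.7 kcal/mol (less 3.1 kcal/mol); at ωB97M-V/def2-TZVP the calculation gives -46.4 kcal/mol; the two values lie 0.3 kcal/mol apart, inside the margin; without the median shift the two values lie 2.8 kcal/mol apart.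

How often such an estimate holds was counted on some computed cases of the class; for further cases it may hold less often.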